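Start with the drawings. The partner `CC(C)/[CH:8]=[S+:4]/[O-:1]` brings the chain C8, S4, O1, with an isopropyl group on C8, and it adds across the double bond of either `C/[CH:6]=[CH:3]/OC(F)(F)F` or `C/[CH:6]=[CH:3]/C(F)(F)F`. In both alkenes C6 carries a methyl group. C3 carries the group that varies: trifluoromethoxy in one, trifluoromethyl in the other. The change sits directly on an atom that gains a bond, with O1-C3 forming at that carbon and C8-C6 forming in the same step. C8-S4 drops to a single bond, and so does C6-C3. The product is a five-membered ring of S4, O1, C3, C6 and C8.

The forecaster pictured C8 as the electron-poor end of the chain and O1 as the electron-rich end. It reasoned that the oxygen of the trifluoromethoxy group should push electron density onto C6 and help C3 carry positive character. C6 would then reach for C8 and O1 would approach C3. The trifluoromethyl alkene was thought to be electron-poor at both carbons, and the forecaster argued that C8 would have to bond to an electrophilic carbon there. The forecaster expected the trifluoromethoxy member to have the lower barrier, and it guessed at the size of the gap.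

Barriers are counted from the separated molecules; unless something else is named they are given in electronic energy, in the gas phase, at ωB97M-V/def2-TZVP//B3LYP-D3(BJ)/def2-SVP. On the direction of the effect: the blind forecast that the trifluoromethoxy member would have the lower barrier holds: the barrier in electronic energy above the separated molecules at ωB97M-V/def2-TZVP//B3LYP-D3(BJ)/def2-SVP in the gas phase for the trifluoromethoxy member, 19.1 kcal/mol, is lower than that for the trifluoromethyl member, 21.7 kcal/mol. The blind forecast of 4.0 kcal/mol for the gap by which the trifluoromethoxy member would lie below the other, both barriers taken in electronic energy above the separated molecules at ωB97M-V/def2-TZVP//B3LYP-D3(BJ)/def2-SVP in the gas phase, came out 1.4 kcal/mol too large, which counts as a hit. Put as one number, the barrier in electronic energy above the separated molecules at ωB97M-V/def2-TZVP//B3LYP-D3(BJ)/def2-SVP in the gas phase of the trifluoromethoxy member lies 2.6 kcal/mol below that of the trifluoromethyl member.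

Now the two transition states, one bond at a time. The charges are IAO charges and the bond orders are of Wiberg's kind, in the IAO basis, at B3LYP-D3(BJ)/def2-SVP. The varied group stands on C3, and the bond to ask about is O1-C3. In the calculation, the share of its change in bond order that O1-C3 has made at the transition state of the trifluoromethyl member, 35%, is larger than that at the transition state of the trifluoromethoxy member, 27%. Turn to the other new bond: the two members are about the same in the share of its change in bond order that C8-C6 has made and the charge on C8, all at the transition state. As for the place of the saddle point on the path, the transition state is early in both members.

Next come the charges on the two alkene carbons. At C3, which carries the varied group, the charge on C3 at the transition state of the trifluoromethyl member, -0.12 e, is more negative than that at the transition state of the trifluoromethoxy member, 0.12 e. At its neighbour, the charge on C6 at the transition state of the trifluoromethoxy member, -0.17 e, is more negative than that at the transition state of the trifluoromethyl member, -0.14 e.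

The step ends in the ring product, and the reaction energy in electronic energy between the separate, relaxed molecules of the two sides at ωB97M-V/def2-TZVP//B3LYP-D3(BJ)/def2-SVP in the gas phase for the trifluoromethoxy member, -41.9 kcal/mol, is lower than that for the trifluoromethyl member, -33.4 kcal/mol. A second pair of barriers comes from the method used for the geometries: the barrier in electronic energy above the separated molecules at B3LYP-D3(BJ)/def2-SVP in the gas phase for the trifluoromethyl member, 9.6 kcal/mol, is higher than that for the trifluoromethoxy member, 7.5 kcal/mol.

That leaves O1 itself, the atom that bonds to the varied carbon: the charge on O1 at the transition state of the trifluoromethoxy member, -0.74 e, is more negative than that at the transition state of the trifluoromethyl member, -0.69 e. Does the charge on O1 go along with the barrier here?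

In this pair the lower barrier in electronic energy above the separated molecules at ωB97M-V/def2-TZVP//B3LYP-D3(BJ)/def2-SVP in the gas phase goes with the more negative charge on O1 at the transition state.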